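`COC(=O)[c:7]1o[cH:2][cH:1][cH:6]1.CC/[CH:4]=[N:8]/C`

The bonds that have to be made are C2-C4 and C7-N8, in the step `COC(=O)[c:7]1o[cH:2][cH:1][cH:6]1.CC/[CH:4]=[N:8]/C>>CC[C@@H:4]1[C@@H:2]2O[C@@:7](C(=O)OC)([CH:6]=[CH:1]2)[N:8]1C`. No bond breaks outright. C4-N8 drops to a single bond, C2-C1 and C6-C7 drop to single bonds, and C1-C6 rises to a double bond. In the five-membered ring of `COC(=O)[c:7]1[cH:6][cH:1][cH:2]o1`, C7 carries the ester group and stands next to the ring oxygen; in `CC/[CH:4]=[N:8]/C`, C4 carries the ethyl group and N8 carries the methyl group. In `CC[C@@H:4]1[C@H:2]2[CH:1]=[CH:6][C@:7](C(=O)OC)(O2)[N:8]1C`, the ring oxygen bridges C2 and C7, while C2, C1, C6, C7, N8 and C4 make up a six-membered ring. The step drawn here, read from left to right, is a hetero-Diels-Alder reaction of a diene with a heterodienophile. At the saddle point the reacting atoms form a ring of six atoms, in the exo arrangement. The saddle point and the minima on both sides were optimised at B3LYP-D3(BJ)/def2-SVP in gas phase, and every other level is a single point on those structures. How high is the barrier at the level of the geometry? What barrier does each of the other levels assign to these same structures? What reaction energy goes with each level, and by how much does each barrier differ from the one at the level of the geometry?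

Energies are given in electronic energy at B3LYP-D3(BJ)/def2-SVP in the gas phase and a barrier is counted from the separated molecules, unless something else is named. In the calculation, reaching the saddle point from the two reactants takes a barrier of 26.0 kcal/mol at B3LYP-D3(BJ)/def2-SVP in the gas phase, in electronic energy, above the separated molecules. Changing only the basis set, the same structures give a barrier of 25.7 kcal/mol at B3LYP-D3(BJ)/6-31G(d)//B3LYP-D3(BJ)/def2-SVP in the gas phase, in electronic energy, above the separated molecules. A second change of basis set gives them a barrier of 30.6 kcal/mol at B3LYP-D3(BJ)/def2-TZVP//B3LYP-D3(BJ)/def2-SVP in the gas phase, in electronic energy, above the separated molecules. Another functional on the basis set of the geometry gives a barrier of 22.2 kcal/mol at PBE0-D3(BJ)/def2-SVP//B3LYP-D3(BJ)/def2-SVP in the gas phase, in electronic energy, above the separated molecules. The final level of the series gives a barrier of 29.3 kcal/mol at M06-2X/def2-TZVP//B3LYP-D3(BJ)/def2-SVP in the gas phase, in electronic energy, above the separated molecules.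

Now the reaction energies. The balance between the two reactants and the bridged product comes to a 5.1 kcal/mol reaction energy at B3LYP-D3(BJ)/def2-SVP in the gas phase, in electronic energy, between the separate, relaxed molecules of the two sides. Changing only the basis set brings a 5.3 kcal/mol reaction energy at B3LYP-D3(BJ)/6-31G(d)//B3LYP-D3(BJ)/def2-SVP in the gas phase, in electronic energy, between the separate, relaxed molecules of the two sides. The second change of basis set brings an 11.6 kcal/mol reaction energy at B3LYP-D3(BJ)/def2-TZVP//B3LYP-D3(BJ)/def2-SVP in the gas phase, in electronic energy, between the separate, relaxed molecules of the two sides. Another functional on the basis set of the geometry brings a -3.2 kcal/mol reaction energy at PBE0-D3(BJ)/def2-SVP//B3LYP-D3(BJ)/def2-SVP in the gas phase, in electronic energy, between the separate, relaxed molecules of the two sides. The final level brings a 4.2 kcal/mol reaction energy at M06-2X/def2-TZVP//B3LYP-D3(BJ)/def2-SVP in the gas phase, in electronic energy, between the separate, relaxed molecules of the two sides.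

Each barrier can now be set beside the one at the level of the geometry, in the same sequence of levels. For the first change of basis set, from B3LYP-D3(BJ)/def2-SVP to B3LYP-D3(BJ)/6-31G(d)//B3LYP-D3(BJ)/def2-SVP the barrier, counted from the separated molecules, moves by 0.3 kcal/mol: the two values count as about the same; both barriers are in electronic energy in the gas phase. For the second, from B3LYP-D3(BJ)/def2-SVP to B3LYP-D3(BJ)/def2-TZVP//B3LYP-D3(BJ)/def2-SVP the barrier, counted from the separated molecules, rises by 4.6 kcal/mol; both barriers are in electronic energy in the gas phase. With another functional on the same basis set, from B3LYP-D3(BJ)/def2-SVP to PBE0-D3(BJ)/def2-SVP//B3LYP-D3(BJ)/def2-SVP the barrier, counted from the separated molecules, falls by 3.8 kcal/mol; both barriers are in electronic energy in the gas phase. Finally, with functional and basis set both changed, from B3LYP-D3(BJ)/def2-SVP to M06-2X/def2-TZVP//B3LYP-D3(BJ)/def2-SVP the barrier, counted from the separated molecules, rises by 3.3 kcal/mol; both barriers are in electronic energy in the gas phase.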